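The forecaster thought of one open chain closing on itself: `c1coc([C:2](/[CH:3]=[CH:4]/COC[CH:8]=[CH2:6])=[CH2:5])n1>>c1coc([C:2]2=[CH:3][C@H:4]3COC[C@H:8]3[CH2:6][CH2:5]2)n1`. As drawn, from left to right, this step is an intramolecular Diels-Alder reaction.

The drawing can be read directly. C2 bears the oxazole ring, and a three-atom ether tether joins C4 to C8. The new bonds C4-C8 and C5-C6 form. C3-C2 rises to a double bond, while C4-C3, C2-C5 and C8-C6 each drop to a single bond. The product as drawn holds a six-membered carbocycle fused to a five-membered ring that contains the ether oxygen.

The forecaster reasoned that neither partner was strongly activated. It thought the oxazolyl group on C2 would polarize the diene only mildly. It also judged the alkene at the far end of the tether to be a simple allyl ether double bond with no activating group. The forecaster therefore expected a barrier in the range of thermal reactions between ordinary hydrocarbon dienes and alkenes. It reasoned that the tether would do nothing to lower the electronic barrier, and it assumed that reaching the cis-fused geometry through so short a link would add some cost. For the forming bonds, the forecaster reasoned that the tether would pull C8 toward C4. It argued that the five-membered ring should close most easily. It expected C4-C8 to be the shorter contact at the saddle point, and it expected C5-C6, free of that constraint, to be the longer one. The forecaster concluded that the transition state would be central, with both bonds still long and the diene only partly bent toward its product geometry.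

The setting, unless another is named: electronic energy, ωB97M-V/def2-TZVP//B3LYP-D3(BJ)/def2-SVP, the gas phase, with a barrier measured from the reactant at its lowest located minimum. The calculation locates a saddle point with a single imaginary frequency of 459i cm-1, and the path has a single stage. The height of that saddle point is the next question, and the answer is a 22.3 kcal/mol barrier at ωB97M-V/def2-TZVP//B3LYP-D3(BJ)/def2-SVP in the gas phase, in electronic energy, above the reactant at its lowest located minimum. The blind forecast of 27.0 kcal/mol for the barrier in electronic energy above the reactant at its lowest located minimum at ωB97M-V/def2-TZVP//B3LYP-D3(BJ)/def2-SVP in the gas phase lies 4.7 kcal/mol over the calculated value. From there the path runs on to the closed rings, with a reaction energy of -44.0 kcal/mol at ωB97M-V/def2-TZVP//B3LYP-D3(BJ)/def2-SVP in the gas phase, in electronic energy, between the reactant and the product, each at its lowest located minimum.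

Now the geometry of the saddle point. The optimised structure has a C4-C8 distance of 2.36 Å at the transition state. The forecast of 2.15 Å for C4-C8 is 0.21 Å shorter than the calculated value. The second new contact comes out as a C5-C6 distance of 2.18 Å. The forecast of 2.40 Å for C5-C6 is 0.22 Å longer than the calculated value. The finished rings carry a C4-C8 distance of 1.55 Å at the product end of the path and a C5-C6 distance of 1.53 Å. Along the reaction coordinate, C4-C8 makes up 36% of the stretching of the two forming bonds in the imaginary mode, and C5-C6 makes up 64% of the stretching of the two forming bonds in the imaginary mode.

Electron distribution gives a second view of the same structure. Here, by bond order is meant the Wiberg bond order in the IAO basis, by charge the IAO charge, at B3LYP-D3(BJ)/def2-SVP. The bond order of C5-C6 at the transition state, 0.40, is larger than that of C4-C8, 0.27. Within the old diene the saddle point has a bond order of 1.29 for C3-C2 at the transition state and a bond order of 1.56 for C4-C3. Elsewhere in the chain the structure has a bond order of 1.43 for C2-C5 and a bond order of 1.54 for C8-C6. Progress can be stated bond by bond: C4-C8 has made 27% of its change in bond order, and C5-C6 has made 39% of its change in bond order. On average the two forming bonds stand at 33% of their change in bond order, with a synchronicity of 0.81 at the transition state. Concerning the position of the transition state along the path, the blind forecast that the transition state would be central does not hold: the saddle point is early.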